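In `C[O:8][CH:9](N)C[N:3]=[CH2:1]>>C[O:8][CH2:1][N:3]1C[CH:9]1N`, C9-N3 and C1-O8 have to be made and C9-O8 has to be broken. In this step a carbon-nitrogen bond forms, a carbon-oxygen bond forms, a carbon-oxygen bond breaks and a carbon-nitrogen double bond becomes a single bond; the steps of its class, steps that start from one molecule, taken from a public data set and computed anew, all share this pattern of bonds between the same elements. For the class it counts which bonds change and which of them share an atom, nothing else in the molecule; no member has more than 9 non-hydrogen atoms. The reactant is one open-chain molecule. At one end stands an imine: N3 carries a double bond to C1, and C1 is a methylene end with two hydrogens. N3 has one further bond, to an unlabelled methylene carbon, and that carbon is joined to C9. C9 has four different neighbours: that methylene carbon, an amino group, one hydrogen and O8. O8 belongs to a methoxy group, bonded to C9 on one side and to its methyl carbon on the other. In the step the methoxy oxygen O8 changes carbon, from C9 to C1, and C9 takes N3 in its place. C1-N3 drops to a single bond. At the saddle point the reacting atoms C9, N3, C1 and O8 form a ring of four atoms. The product is an aziridine, with a new ring of three atoms: N3, C9 and the methylene carbon between them. C9 bears the amino group and its hydrogen, and N3 bears a methoxymethyl group built on C1 and O8. Counted from the minimum at the reactant end of the path: electronic energies, gas phase, geometries from B3LYP-D3(BJ)/def2-SVP throughout. This step's barrier reads 51.9 kcal/mol at B3LYP/def2-SVP and 50.9 kcal/mol at B3LYP-D3(BJ)/def2-SVP, a move by -1.0 kcal/mol. The 74 steps of its class computed alike show -0.4 kcal/mol in the median for that change, eight of ten between -1.6 kcal/mol and +0.2 kcal/mol: this step lies inside that span. The class's median move is small, -0.4 kcal/mol, so it is the allowance that counts; for a next step computed alike expect the barrier at B3LYP-D3(BJ)/def2-SVP within 1.2 kcal/mol of its barrier at B3LYP/def2-SVP plus the class's median: in the class itself that held for eight of ten or more of the steps. Taken as it is, this step's barrier at B3LYP/def2-SVP misses the one at B3LYP-D3(BJ)/def2-SVP by 1.0 kcal/mol; the class's median added gives a sum of 51.5 kcal/mol, 0.6 kcal/mol away: within the allowance. This step belongs to the 74 steps counted.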